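`CC[B@H-:9](C)[N+:6](C)=[CH2:7]`

Two bonds to watch, H9-C7 and B9-H9, and you find them in `CC[B@H-:9](C)[N+:6](C)=[CH2:7]>>CC[B:9](C)[N:6](C)[CH3:7]`. The step drawn here, read from left to right, is a hydride shift from boron to carbon in the Lewis adduct of a borane and an imine. The step starts from the Lewis adduct of the borane and the imine, and the B-N bond stays; the saddle point and the path are computed here for that adduct alone, in the gas phase. What do you have at the start? B9 is a boron with a formal negative charge, and it carries an ethyl group, a methyl group, H9 and N6. N6 has a formal positive charge; it bears a methyl group and a double bond to C7, a methylene end. What happens at the reacting atoms? B9-H9 breaks, H9-C7 forms, and C7-N6 drops to a single bond. What is new in the product? C7 is now a methyl group on N6, and B9 and N6 carry no formal charge. The class here is one where one molecule passes through the saddle point; the barriers stand above the reactant at its lowest located minimum, and B3LYP-D3(BJ)/def2-SVP, gas phase, supplied energies, geometries and harmonic frequencies. The energy that vibrations keep at absolute zero, the zero-point energy, differs between starting point and saddle point: that difference is added to the electronic barrier. This step's correction, -1.4 kcal/mol, is the barrier with zero-point energy, 27.9 kcal/mol, less the electronic barrier, 29.3 kcal/mol. Over 108 counted steps of the class: a median correction of -1.4 kcal/mol, -1.7 kcal/mol to -0.9 kcal/mol for four in five; this step's correction lies inside that range. The rule to carry over: electronic barrier less 1.4 kcal/mol gives the barrier with zero-point energy, within 0.5 kcal/mol for at least four in five counted steps. 29.3 kcal/mol less 1.4 kcal/mol leaves 27.9 kcal/mol; computed: 27.9 kcal/mol; the gap, 0.0 kcal/mol, lies inside the margin.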